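Notes to self, reading straight off the drawing: `CC(C)O[C-:7]([CH:3]=[CH2:2])[N+:1]#[C:9]C>>CC(C)O[C:7]1=[CH:3][CH2:2][C:9](C)=[N:1]1`. The two atoms that end up bonded are C9 and C2. C9 bears a methyl group and is triple-bonded to N1, which carries a formal positive charge. C2 is a methylene end with two hydrogens, the terminus of a vinyl group. Its neighbour C3 bears one hydrogen and is attached to C7. C7 carries a formal negative charge and has three neighbours: C3, N1 and the oxygen of an isopropoxy group. The reactant is an open chain, neutral overall, with opposite formal charges on the adjacent atoms C7 and N1.

In the reaction, C9-C2 forms, joining the methylene end of the vinyl group to the methyl-bearing carbon, and no bond breaks. In the same step, C3-C2 drops to a single bond, C7-C3 rises to a double bond, and the triple bond between N1 and C9 becomes a double bond. The product is a neutral ring of five atoms, one of them nitrogen. The formal charges on C7 and N1 are gone.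

Of this reaction's class 42 reactions are computed by us and summarised on a card (the numbers of one class's reactions, counted together); each is, as drawn, a 1,5-electrocyclisation of a C-vinyl nitrile ylide; without exception they start from a C-vinyl nitrile ylide with methyl on the nitrile carbon and a second group on the carbanion carbon. A barrier counts from the minimum at the reactant end of the path; all energies are electronic, at ωB97M-V/def2-TZVP//B3LYP-D3(BJ)/def2-SVP in the gas phase. The barriers on the card centre on a median of 8.9 kcal/mol and, for eight of ten, stay between 7.8 kcal/mol and 9.3 kcal/mol. On its own members, one left out at a time, the card's estimate errs by 0.4 kcal/mol on the mean and stays within two kcal/mol for 98% of them. The other members' median gives this reaction 8.9 kcal/mol. Calculated, this reaction's barrier is 7.6 kcal/mol. The range of eight in ten of the card's barriers has this one under its lower end. The estimate came out 1.3 kcal/mol too high, a miss larger than the card's mean error of 0.4 kcal/mol. At the saddle point, C9-C2 measures 2.41 Å to 2.47 Å in eight of ten of the card's reactions, 2.43 Å by the card's estimate and 2.48 Å in the calculation.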